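Question: how far does the barrier of the step below differ from one level of theory to another when the optimised structures are kept?

The bonds change in a ring of six atoms at the exo saddle point of `Br[c:4]1o[cH:8][cH:6][cH:9]1.N#Cc1cccc([CH:2]=[O:7])c1>>N#Cc1cccc([C@@H:2]2[C@:4]3(Br)O[C@@H:8]([CH:6]=[CH:9]3)[O:7]2)c1`: C4, C9, C6, C8, O7 and C2. As drawn, from left to right, this step is a hetero-Diels-Alder reaction of a diene with a heterodienophile.

In the five-membered ring on the left, C4 carries the bromine and is bonded to the ring oxygen. C8 is the other carbon bonded to that oxygen, and C9 and C6 lie between them. In the second molecule, C2 is double-bonded to O7 and carries the benzene ring with the cyano group. C4-C2 forms and C8-O7 forms. C9-C6 rises to a double bond. C4-C9 drops to a single bond, C6-C8 drops to a single bond, and C2-O7 drops to a single bond. The bromine stays on C4. In the product, C4, the old ring oxygen, C8, O7 and C2 make up a new five-membered ring.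

The saddle point and the minima on both sides were optimised at B3LYP-D3(BJ)/def2-SVP, and every other level is a single point on those structures. What does each of those levels do to the barrier? What height does each one give? What energy lies between the two sides at each level? The level is B3LYP-D3(BJ)/def2-SVP in the gas phase, the energies are given in electronic energy and a barrier is counted from the separated molecules, unless something else is named.

The shifts come next, one level at a time. Set against B3LYP-D3(BJ)/def2-SVP, B3LYP/6-31G(d)//B3LYP-D3(BJ)/def2-SVP raises the barrier, counted from the separated molecules, by 8.0 kcal/mol; both barriers are in electronic energy in the gas phase. The next single point keeps the functional of the geometry's own level and takes another basis set: set against B3LYP-D3(BJ)/def2-SVP, B3LYP-D3(BJ)/def2-TZVP//B3LYP-D3(BJ)/def2-SVP raises the barrier, counted from the separated molecules, by 3.4 kcal/mol; both barriers are in electronic energy in the gas phase. A second functional comes in on the basis set of the opening single point: set against B3LYP-D3(BJ)/def2-SVP, M06-2X/6-31G(d)//B3LYP-D3(BJ)/def2-SVP lowers the barrier, counted from the separated molecules, by 1.4 kcal/mol; both barriers are in electronic energy in the gas phase. That second functional then takes the other basis set: set against B3LYP-D3(BJ)/def2-SVP, M06-2X/def2-TZVP//B3LYP-D3(BJ)/def2-SVP raises the barrier, counted from the separated molecules, by 2.1 kcal/mol; both barriers are in electronic energy in the gas phase. A third functional, on that same basis set, closes the series: set against B3LYP-D3(BJ)/def2-SVP, ωB97M-V/def2-TZVP//B3LYP-D3(BJ)/def2-SVP moves the barrier, counted from the separated molecules, by 0.9 kcal/mol: the two values count as about the same; both barriers are in electronic energy in the gas phase.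

Now the barriers themselves, in the same order of levels, with the geometry's own level at the head. With the saddle point and the minima on both sides kept as optimised at B3LYP-D3(BJ)/def2-SVP, the barrier in electronic energy above the separated molecules in the gas phase comes to 22.6 kcal/mol at B3LYP-D3(BJ)/def2-SVP, 30.6 kcal/mol at B3LYP/6-31G(d), 26.0 kcal/mol at B3LYP-D3(BJ)/def2-TZVP, 21.2 kcal/mol at M06-2X/6-31G(d), 24.7 kcal/mol at M06-2X/def2-TZVP and 23.5 kcal/mol at ωB97M-V/def2-TZVP.

The two sides of the step remain. For the geometry's own level, the calculation has a reaction energy that comes to 6.3 kcal/mol in electronic energy between the separate, relaxed molecules of the two sides at B3LYP-D3(BJ)/def2-SVP in the gas phase. The series of single points opens with a reaction energy that comes to 13.1 kcal/mol in electronic energy between the separate, relaxed molecules of the two sides at B3LYP/6-31G(d)//B3LYP-D3(BJ)/def2-SVP in the gas phase. The next entry is a reaction energy that comes to 10.1 kcal/mol in electronic energy between the separate, relaxed molecules of the two sides at B3LYP-D3(BJ)/def2-TZVP//B3LYP-D3(BJ)/def2-SVP in the gas phase. For the second functional there is a reaction energy that comes to -1.3 kcal/mol in electronic energy between the separate, relaxed molecules of the two sides at M06-2X/6-31G(d)//B3LYP-D3(BJ)/def2-SVP in the gas phase, and on the other basis set a reaction energy that comes to 3.3 kcal/mol in electronic energy between the separate, relaxed molecules of the two sides at M06-2X/def2-TZVP//B3LYP-D3(BJ)/def2-SVP in the gas phase. The third functional closes the series with a reaction energy that comes to 0.8 kcal/mol in electronic energy between the separate, relaxed molecules of the two sides at ωB97M-V/def2-TZVP//B3LYP-D3(BJ)/def2-SVP in the gas phase.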